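`CC[C:6]#[N+:1][O-:8].CS(=O)(=O)[C:4](C)=[CH2:3]`

Two bonds have to be made, C6-C3 and O8-C4, and we write them into the reaction as drawn: `CC[C:6]#[N+:1][O-:8].CS(=O)(=O)[C:4](C)=[CH2:3]>>CC[C:6]1=[N:1][O:8][C@@:4](C)(S(C)(=O)=O)[CH2:3]1`. As drawn, from left to right, this step is a 1,3-dipolar cycloaddition of a nitrile oxide to an alkene.

Let us read the left side slowly. In the nitrile oxide, `CC[C:6]#[N+:1][O-:8]`, C6 carries the ethyl group and a triple bond to N1. N1 bears the formal plus charge and O8 the formal minus charge. In the alkene, `[CH2:3]=[C:4](C)S(C)(=O)=O`, C4 carries a methyl group and the methylsulfonyl group, and its double bond goes to C3, a methylene end.

Now the right side, `CC[C:6]1=[N:1][O:8][C@@:4](C)(S(C)(=O)=O)[CH2:3]1`. C6-C3 joins the carbon with the ethyl group to that methylene end, and O8-C4 joins the oxygen to the carbon with the sulfonyl group. The ring as drawn holds five atoms; going round, we meet C6, N1, O8, C4 and C3, and then C6 again. In the drawing C3-C4 drops to a single bond, and C6-N1 stands as a double bond where the left side has a triple one. The formal charges are gone from N1 and O8. No hydrogen moves, and C4 ends up with four different neighbours: O8, C3, the methyl carbon and the sulfur.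

That is all the structures give us; the rest we take from the calculation. The setting, unless another is named: electronic energy, B3LYP-D3(BJ)/def2-SVP, the gas phase, with a barrier measured from the complex of the two partners. By bond order is meant the Wiberg bond order in the IAO basis.

We follow the path from the reactant end and keep our eyes on C6-C3 and O8-C4. In the calculation, 2% into the stretch of the path in which the bonds change, the electronic energy at B3LYP-D3(BJ)/def2-SVP in the gas phase stands at 9.8 kcal/mol above the complex of the two partners; C6-C3 is 2.53 Å long (bond order 0.06), O8-C4 is 2.62 Å long (0.05).

Where does the transition state lie? 30% of the stretch of the path in which the bonds change lies before the transition state. And how high does it stand? The calculation gives a barrier of 15.6 kcal/mol in electronic energy above the complex of the two partners at B3LYP-D3(BJ)/def2-SVP in the gas phase. Beside it we write a barrier of 18.4 kcal/mol in electronic energy above the complex of the two partners at ωB97M-V/def2-TZVP//B3LYP-D3(BJ)/def2-SVP in the gas phase.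

How far have the bond changes come at that saddle point? Judged by how far the bond changes have come at the transition state, 26% on average (under 40% early, over 60% late), the transition state is early; the per cent of the stretch says where it lies on the way, which is another measure.

Do C6-C3 and O8-C4 change together or one after the other? Along the path O8-C4 lags behind C6-C3. We can put a place on the path to each of the two. C6-C3 is half changed at 41% of the stretch of the path in which the bonds change, and O8-C4 is half changed at 58% of that stretch. The path runs in one stage.

Past the saddle point we return to the same two bonds, C6-C3 and O8-C4. On the computed path, 74% into the stretch of the path in which the bonds change, the electronic energy at B3LYP-D3(BJ)/def2-SVP in the gas phase stands at 10.0 kcal/mol below the complex of the two partners; C6-C3 is 1.60 Å long (bond order 0.91), O8-C4 is 1.96 Å long (0.63).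

At 74% of that stretch the path is not yet at its end: the energy there lies 27.6 kcal/mol above the minimum at the product end of the path. The calculation puts down a -37.6 kcal/mol reaction energy in electronic energy between the minima at the two ends of the path at B3LYP-D3(BJ)/def2-SVP in the gas phase.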